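In `CC(=O)[N-:2][N+:8](C)=[CH2:1].N#CC[CH:7]=[CH2:5]>>CC(=O)[N:2]1[N:8](C)[CH2:1][C@@H:7](CC#N)[CH2:5]1`, an acetyl group sits on the negatively charged nitrogen N2, a methyl group on its positively charged neighbour N8, and a cyanomethyl group on the alkene carbon C7. The step drawn here, read from left to right, is a 1,3-dipolar cycloaddition of an azomethine imine to an alkene. The azomethine imine is a chain of three reacting atoms, N2, N8 and C1, in which N8 carries a double bond to the methylene carbon C1 and a single bond to N2. The carbonyl carbon of the acetyl group is bonded directly to N2. The alkene is terminal: C5 is its methylene end, and C7 bears one hydrogen. The cyano group stands one methylene carbon away from C7. Two bonds form, C1-C7 and N2-C5. C1-N8 drops to a single bond, and C7-C5 drops to a single bond. The product is a five-membered ring with its two nitrogens adjacent, and it carries no formal charge. C7 is a stereocentre in the product, drawn in one configuration. Every barrier is taken from the separated molecules; a solvent model enters by single points alone, on the geometries optimised in the gas phase; every barrier here is an electronic energy at B3LYP-D3(BJ)/def2-SVP. This step's barrier stands at 5.5 kcal/mol in the gas phase and at 8.5 kcal/mol in a conductor-like polarizable continuum model of acetonitrile; that makes a shift of +3.0 kcal/mol. Across the 221 steps counted in this class, the shifts centre on a median of +3.0 kcal/mol, with eight of ten inside +1.4 kcal/mol to +5.1 kcal/mol; this step, itself counted, lies within that span. With a further step of the class in view, the barrier in the gas phase plus 3.0 kcal/mol serves as the estimate of the one in the conductor-like model of acetonitrile; the margin that goes with the estimate is 2.1 kcal/mol, the farthest that the span runs from its median; the margin tells how well the one medium's barrier can stand in for the other's, nothing on the continuum model's accuracy; more than half of the median shift is margin here (2.1 kcal/mol of 3.0 kcal/mol): the direction carries to a further step, the size much less so. Put to this step, the rule gives 5.5 kcal/mol plus 3.0 kcal/mol, or 8.5 kcal/mol: to the tenth the barrier computed in the conductor-like model of acetonitrile; the barrier in the gas phase, left as it is, lies 3.0 kcal/mol from the value computed in the conductor-like model of acetonitrile.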